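The drawing `[N-:4]=[N+:3]=[O:8].COC(=O)C[C:6]#[C:1]C>>COC(=O)C[c:6]1[n:4][n:3][o:8][c:1]1C` puts a methyl group on C1 of the alkyne and a methylene group on C6, and that methylene carbon is bonded in turn to the carbonyl carbon of a methyl ester. C1 and C6 are joined by a triple bond and bear no hydrogen. The other molecule is nitrous oxide, an unbranched chain of three atoms in which the central nitrogen N3 is bonded to the terminal nitrogen N4 and to the oxygen O8, by a double bond on each side; as drawn, N3 bears a formal positive charge, N4 a formal negative charge, and O8 none. The two ends of this chain add across the triple bond in the same step: O8-C1 forms at the methyl-bearing carbon, and N4-C6 forms at the carbon with the methylene group, while O8-N3 drops to a single bond and C1-C6 drops to a double bond. What is new in the product is a ring of five atoms, in which O8 is bonded to two ring atoms and the formal charges of N3 and N4 are gone.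

The numbers of 39 reactions of our own computing, each, as drawn, a 1,3-dipolar cycloaddition of nitrous oxide to an alkyne, stand together on a card (a summary in numbers, counted over reactions of one class) of this reaction's class; all of them pair nitrous oxide with a disubstituted alkyne. Measured from the separated molecules, every barrier here is an electronic energy at ωB97M-V/def2-TZVP//B3LYP-D3(BJ)/def2-SVP in the gas phase. The card's barriers: median 29.0 kcal/mol; eight in ten from 27.3 kcal/mol to 30.2 kcal/mol. With each member left out in turn, the median of the others misses its barrier by 1.0 kcal/mol on the mean and comes within two kcal/mol for 95% of them. The card's estimate for this reaction, made without it, comes to 29.0 kcal/mol. This reaction's own calculation finds a barrier of 28.2 kcal/mol. This barrier lies inside the span in which eight of ten of the card's barriers lie. The estimate missed by 0.8 kcal/mol, too high; that is about as large as the card's mean error of 1.0 kcal/mol. At the saddle point, for O8-C1 the card's middle eight tenths run from 2.12 Å to 2.22 Å, the card's estimate is 2.18 Å, the calculated length 2.19 Å; for N4-C6 the card's middle eight tenths run from 1.98 Å to 2.07 Å, the card's estimate is 2.04 Å, the calculated length 2.05 Å.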